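In `CC(=O)[C:9]#[N+:8][O-:3]` the acetyl group sits directly on C9. C9 is joined by a triple bond to N8, which carries the formal plus charge, and N8 is bonded to O3, which carries the formal minus charge. In `CO[CH:7]=[CH2:4]` the methoxy group sits on C7 through its oxygen, and C4, at the other end of the double bond, is a bare methylene end.

Where can the two molecules join? The nitrile oxide offers a chain of three atoms with C9 and O3 at its ends, and the vinyl ether offers the two ends of its double bond, C7 and C4. End joined to end closes a ring.

Which end meets which? In the product `CO[C@@H:7]1[C:9](C(C)=O)=[N:8][O:3][CH2:4]1`, C7 with its methoxy group is bonded to C9 with its acetyl group, and the methylene carbon C4 is bonded to O3. The two carbons that bear the groups are therefore neighbours in the ring, and C4 stands between C7 and O3.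

What happens to the bonds? C9-C7 forms and O3-C4 forms, so two new bonds close a ring of five atoms: C7, C9, N8, O3 and C4. C9-N8 drops to a double bond, and C7-C4 drops to a single bond. The product carries no formal charges, and the acetyl and methoxy groups stay outside the ring as its substituents.

At the saddle point the reacting atoms form a ring of five atoms. How high is the barrier on the way there?

No structure was relaxed in a solvent: each number there rests on single points at the gas-phase geometries and is set against the gas phase; energies are electronic, at B3LYP-D3(BJ)/def2-SVP, the barrier counted from the complex of the two partners; 0.5 kcal/mol or less counts as about the same. The calculation finds a barrier of 18.3 kcal/mol in the gas phase.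

With the conductor-like model, acetonitrile lowers the barrier by 0.7 kcal/mol; toluene lowers it by 0.3 kcal/mol: the second counts as about the same as in the gas phase.

With SMD, acetonitrile lowers the barrier by 0.7 kcal/mol; toluene leaves it unchanged to the tenth of a kcal/mol: the second counts as about the same as in the gas phase.

For each solvent the two continuum models, the conductor-like one and SMD, give barriers within 0.5 kcal/mol of each other.

Charges are IAO charges. The labelled atoms are C9, N8 and O3 of the nitrile oxide chain and C7 and C4 of the vinyl double bond; at them C9-C7 and O3-C4 form, C9-N8 drops to a double bond, C7-C4 drops to a single bond, and N8-O3 is drawn as a single bond on both sides. At the transition state the labelled atoms bear 0.27 e less charge, signs aside, than at the reactant end of the path. Take 100 steps computed alike whose labelled atoms bear over 0.10 e less charge, signs aside, at the transition state: acetonitrile in the conductor-like model lowers the barrier in 31 of them, leaves it about the same in 37 and raises it in 32; this step is among the 31 with the lower barrier; in SMD acetonitrile lowers this step's barrier.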